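On the drawing `CC(C)(C)[C:4]#[N+:2][CH2-:1].CC[C:3]#[CH:6]>>CC[C:3]1=[CH:6][CH2:1][N:2]=[C:4]1C(C)(C)C`, two new bonds have to be made: C4-C3 and C1-C6. C3-C6 is a triple bond on the left of that drawing and a double bond on the right, and so is N2-C4. The partner that stays the same in every member is `[CH2-:1][N+:2]#[C:4]C(C)(C)C`. In it, C1 is a methylene carbon with a formal negative charge, N2 carries the formal positive charge, and C4 bears the tert-butyl group. The other partner is a terminal alkyne, with hydrogen on C6 and the varied group on C3. The product of the ethyl member, `CC[C:3]1=[CH:6][CH2:1][N:2]=[C:4]1C(C)(C)C`, is a ring of five atoms, one of them nitrogen. Going around that ring, you meet C3, C6, C1, N2 and C4.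

As a synthetic chemist, I look next at what I can swap. Only the group on C3 changes. The ethyl member uses `[CH:6]#[C:3]CC`, the 2-thienyl member `[CH:6]#[C:3]c1cccs1`, the cyclopropyl member `[CH:6]#[C:3]C1CC1` and the ethoxy member `[CH:6]#[C:3]OCC`. In each one the group sits directly on the alkyne carbon that C4 has to reach, and two bonds away from C6. Sorting by the atom attached to C3 gives two groups: three members put a carbon there, and the ethoxy member puts an oxygen there. Among the three with carbon, the ethyl group is an open chain, the cyclopropyl group is a ring of three carbons, and the 2-thienyl group is a ring of five atoms that contains sulfur.

That leaves several plain questions. How high is the climb for each alkyne? What does each finished ring release? When the two partners reach the top of the climb, how do the two new bonds stand, and where does the charge sit?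

Before any energy, the ground rules: energies are given in electronic energy at ωB97M-V/def2-TZVP//B3LYP-D3(BJ)/def2-SVP in the gas phase and a barrier is counted from the separated molecules, unless something else is named. Across the four alkynes, in rising order of the barrier in electronic energy above the separated molecules at ωB97M-V/def2-TZVP//B3LYP-D3(BJ)/def2-SVP in the gas phase: the 2-thienyl member, 5.9 kcal/mol, and the ethoxy member, 5.9 kcal/mol, about the same; the cyclopropyl member, 8.2 kcal/mol, and the ethyl member, 8.4 kcal/mol, about the same.

Now for the finished rings. Comparing the two sides of the reaction, in rising order of the reaction energy in electronic energy between the separate, relaxed molecules of the two sides at ωB97M-V/def2-TZVP//B3LYP-D3(BJ)/def2-SVP in the gas phase: the ethoxy member, -106.5 kcal/mol; the cyclopropyl member, -94.6 kcal/mol, and the 2-thienyl member, -93.9 kcal/mol, and the ethyl member, -93.6 kcal/mol, about the same.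

The top of the climb comes next, and with it a note on terms: the bond orders are of Wiberg's kind, in the IAO basis and the charges are IAO charges, at B3LYP-D3(BJ)/def2-SVP. How far along the path does that top lie? In the calculation, the transition state is early in all four members.

Start with the new bond at the carbon that carries the varied group. For that bond, in rising order of the length of C4-C3 at the transition state: the ethoxy member, 2.33 Å; the cyclopropyl member, 2.50 Å, and the ethyl member, 2.50 Å, about the same; the 2-thienyl member, 2.59 Å. Does the C4-C3 distance go along with the barrier?

Among the four members, in two of the four pairs that differ in both, the lower barrier in electronic energy above the separated molecules at ωB97M-V/def2-TZVP//B3LYP-D3(BJ)/def2-SVP in the gas phase goes with the shorter C4-C3 distance at the transition state, in the other two with the longer: the two do not go one way together.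

The other new bond is C1-C6, at the carbon that carries hydrogen. For this one, in rising order of the length of C1-C6 at the transition state: the 2-thienyl member, 2.38 Å; the cyclopropyl member, 2.43 Å, and the ethyl member, 2.44 Å, about the same; the ethoxy member, 2.76 Å. Does the C1-C6 distance go along with the barrier?

Among the four members, in two of the four pairs that differ in both, the lower barrier in electronic energy above the separated molecules at ωB97M-V/def2-TZVP//B3LYP-D3(BJ)/def2-SVP in the gas phase goes with the shorter C1-C6 distance at the transition state, in the other two with the longer: the two do not go one way together.

Now take each member on its own and set its two distances side by side. C4-C3 at the transition state of the ethyl member, 2.50 Å, is longer than C1-C6, 2.44 Å. Judged by bond progress, at the transition state of the ethyl member, C1-C6 and C4-C3 are about equally far along. Turning to the cyclopropyl member, C1-C6 at the transition state of the cyclopropyl member, 2.43 Å, is shorter than C4-C3, 2.50 Å, and at the transition state of the cyclopropyl member, C1-C6 and C4-C3 are about equally far along. The 2-thienyl member comes next: C1-C6 at the transition state of the 2-thienyl member, 2.38 Å, is shorter than C4-C3, 2.59 Å. For the ethoxy member, C4-C3 at the transition state of the ethoxy member, 2.33 Å, is shorter than C1-C6, 2.76 Å.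

The remaining question is where the charge sits, starting with the two alkyne carbons. On the carbon with the varied group, in rising order of the charge on C3 at the transition state: the 2-thienyl member, -0.06 e, and the cyclopropyl member, -0.05 e, and the ethyl member, -0.05 e, about the same; the ethoxy member, 0.12 e. On the carbon with the hydrogen, in rising order of the charge on C6 at the transition state: the ethoxy member, -0.38 e; the cyclopropyl member, -0.27 e, and the ethyl member, -0.27 e, about the same; the 2-thienyl member, -0.22 e. On the partner that stays the same, the ethoxy member carries a charge of -0.26 e on C1 at the transition state of the ethoxy member and a charge of 0.05 e on C4. The ethyl member carries a charge of -0.24 e on C1 at the transition state of the ethyl member and a charge of 0.01 e on C4.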